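`c1c(cccc1)NC(=O)CSc1n[n:1][c:4]([n:9]1-[c:6]1c(cccc1)OC)-[c:8]1[c:7]([F:3])ccc[cH:2]1`

The moving part is the fluorophenyl ring, joined through C8 to carbon C4 of the five-membered triazole ring in this molecule: `c1c(cccc1)NC(=O)CSc1n[n:1][c:4]([n:9]1-[c:6]1c(cccc1)OC)-[c:8]1[c:7]([F:3])ccc[cH:2]1`. The motion is a biaryl-type turn through the plane. Next to the axis, N1 is bare, N9 bears an aryl ring, C2 bears a hydrogen and C7 bears a fluorine. The methoxy group sits on the carbon beside C6, and the remaining triazole carbon carries a sulfur chain ending in an anilide. Going through the plane brings N9 past C2 and N1 past C7. The source of the structures and energies is OrbMol v2, which is a neural network potential.

The forecast began from the contrast between the two sides of the triazole, where N1 carried only a lone pair and N9 held a bulky methoxyphenyl ring standing nearly perpendicular to the triazole. In the flat form, the forecaster reasoned, H2 pointed at N9 and ran into C6 and the edge of that ring, the main steric cost, which the splayed exterior angles of the five-membered ring relieved only in part. On the other edge, the fluorine on C7 met the lone pair of N1, with little crowding but some repulsion between two electron-rich atoms. This passage still appeared the easier of the two flat ones, because the fluorine avoided the aryl group. Conjugation regained on flattening was judged to offset part of the cost and to keep the minimum from being fully perpendicular, leaving a staggered, partly stacked arrangement. A slight tilt of the methoxyphenyl ring and some opening of angles were expected to soften the peak, and the forecaster settled on a barrier of middling height.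

The calculation follows one path from the starting minimum through the saddle point. Gas-phase electronic energy is meant, counted from the starting minimum, unless noted. The passage costs a climb of 4.1 kcal/mol in electronic energy to the saddle point, and it carries a barrier of 4.8 kcal/mol in free energy at 298 K, low modes treated after Grimme. A single initial conformer stands behind the barrier. The forecast of 6.0 kcal/mol for the barrier in electronic energy turned out 1.9 kcal/mol too high. The angle between the two ring planes moves from about 55° through 3° at the top to about 55°. For the twist at the start the forecast came to 47°, about 8° too narrow. At the top the torsion N9-C4-C8-C7 comes to -177°. At the top, where N9 meets C2, C6···H2 is down to 2.32 Å. On the edge where N1 faces C7, the closest contact at the top is N1···F3 at 2.64 Å. The angle C4-C8-C2 runs from 121° through 123° at the top to 121°. C4-C8 stays at 1.47 Å throughout. The potential was fitted to ωB97M-V in def2-TZVPD. The end lies at 0.7 kcal/mol in electronic energy against the start, which counts as level. The free energy of the step at 298 K comes to 0.4 kcal/mol. The passage with N9 facing C7 was not computed.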